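The bonds to be made in `Fc1ccccc1[C:1]#[N+:8][O-:5].[CH:7]#[CH:9]>>Fc1ccccc1-[c:1]1[n:8][o:5][cH:9][cH:7]1` are C1-C7 and O5-C9. C1-N8 and C7-C9 are triple bonds on the left of the arrow, and on the right both stand in the five-membered ring of the product, which carries the fluorinated benzene ring on C1. No pair of bonded atoms comes apart. As drawn, from left to right, this step is a 1,3-dipolar cycloaddition of a nitrile oxide to an alkyne.

The saddle point and the minima on both sides were optimised at B3LYP-D3(BJ)/def2-SVP. At the saddle point the reacting atoms form a ring of five atoms. Every other level here is a single point on those same structures. A chemist reading this result wants two things. How high is the climb to that saddle point, and how much energy comes out on reaching the product? And how far do those two numbers differ from level to level?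

Unless something else is named, barriers are counted from the separated molecules and given in electronic energy, in the gas phase, at B3LYP-D3(BJ)/def2-SVP. The starting figure for the climb is a 10.6 kcal/mol barrier in electronic energy above the separated molecules at B3LYP-D3(BJ)/def2-SVP in the gas phase. For the whole step, the calculation finds a reaction energy of -83.4 kcal/mol in electronic energy between the separate, relaxed molecules of the two sides at B3LYP-D3(BJ)/def2-SVP in the gas phase.

Next comes the same calculation with the dispersion term left out. The climb now stands at a 15.3 kcal/mol barrier in electronic energy above the separated molecules at B3LYP/def2-SVP//B3LYP-D3(BJ)/def2-SVP in the gas phase. Its counterpart for the whole step is a reaction energy of -78.7 kcal/mol in electronic energy between the separate, relaxed molecules of the two sides at B3LYP/def2-SVP//B3LYP-D3(BJ)/def2-SVP in the gas phase. At B3LYP-D3(BJ)/def2-SVP, in electronic energy, the D3(BJ) dispersion term lowers the barrier, counted from the separated molecules, by 4.7 kcal/mol.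

Now the dispersion term goes back in and the basis set changes. This single point puts the climb at a 12.5 kcal/mol barrier in electronic energy above the separated molecules at B3LYP-D3(BJ)/def2-TZVP//B3LYP-D3(BJ)/def2-SVP in the gas phase. The whole step comes to a reaction energy of -77.1 kcal/mol in electronic energy between the separate, relaxed molecules of the two sides at B3LYP-D3(BJ)/def2-TZVP//B3LYP-D3(BJ)/def2-SVP in the gas phase. From B3LYP-D3(BJ)/def2-SVP to B3LYP-D3(BJ)/def2-TZVP//B3LYP-D3(BJ)/def2-SVP the barrier, counted from the separated molecules, rises by 1.9 kcal/mol; both barriers are in electronic energy in the gas phase.

The last level brings in a different functional on that same basis set. Here the climb comes out as a 14.4 kcal/mol barrier in electronic energy above the separated molecules at ωB97M-V/def2-TZVP//B3LYP-D3(BJ)/def2-SVP in the gas phase. For the whole step there is a reaction energy of -86.0 kcal/mol in electronic energy between the separate, relaxed molecules of the two sides at ωB97M-V/def2-TZVP//B3LYP-D3(BJ)/def2-SVP in the gas phase. From B3LYP-D3(BJ)/def2-SVP to ωB97M-V/def2-TZVP//B3LYP-D3(BJ)/def2-SVP the barrier, counted from the separated molecules, rises by 3.8 kcal/mol; both barriers are in electronic energy in the gas phase.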